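In `N#CC[C:9](CC#N)=[S+:1][O-:6].FC(F)(F)[C:5]#[C:3]C(F)(F)F>>N#CC[C:9]1(CC#N)[S:1][O:6][C:3](C(F)(F)F)=[C:5]1C(F)(F)F`, the bonds to be made are C9-C5 and O6-C3, the bonds that change their drawn order are C9-S1 and C5-C3, and no bond between these atoms breaks. The step drawn here, read from left to right, is a 1,3-dipolar cycloaddition of a sulfine (a thiocarbonyl oxide) to an alkyne. The sulfine `N#CC[C:9](CC#N)=[S+:1][O-:6]` is a neutral molecule drawn with separated formal charges. Its three-atom chain runs from C9 through S1 to O6: C9 is double-bonded to S1, S1 carries a positive formal charge, and O6, joined to S1 by a single bond, carries a negative one. C9 also carries two identical cyanomethyl groups, each a methylene end linked to a cyano group. The alkyne `FC(F)(F)[C:5]#[C:3]C(F)(F)F` is hexafluorobutyne: C5 and C3 are joined by a triple bond, and each carries one trifluoromethyl group, which makes the two alkyne carbons equivalent as drawn. The two ends of the chain are the atoms that meet the alkyne: C9 bonds to C5, O6 bonds to C3, and S1, the middle atom, makes no new bond. At the saddle point, the reacting atoms C9, S1, O6, C3 and C5 form a ring of five atoms. C9-S1 drops to a single bond, and C5-C3, a triple bond in the alkyne, becomes a double bond. The product `N#CC[C:9]1(CC#N)[S:1][O:6][C:3](C(F)(F)F)=[C:5]1C(F)(F)F` contains a five-membered ring of C9, S1, O6, C3 and C5 and has no formal charges: C9 is a ring carbon bearing both cyanomethyl groups, and C3 and C5 each keep a trifluoromethyl group on the ring double bond. Both barriers are electronic energies in the gas phase, counted from the separated molecules, on geometries from B3LYP-D3(BJ)/def2-SVP. Between B3LYP/def2-SVP and B3LYP-D3(BJ)/def2-SVP this step's barrier moves by -10.4 kcal/mol: from 16.8 kcal/mol to 6.4 kcal/mol. Its class, 511 steps computed alike, has a median of -8.9 kcal/mol for that change, with eight of ten from -10.6 kcal/mol to -6.8 kcal/mol: this step lies inside that span. A next step of this class computed alike: its barrier at B3LYP/def2-SVP plus the class's median, give or take 2.1 kcal/mol, is what to expect at B3LYP-D3(BJ)/def2-SVP: it held in eight of ten or more of these steps. This step's own sum, 7.9 kcal/mol, misses its barrier at B3LYP-D3(BJ)/def2-SVP by 1.5 kcal/mol: within the allowance. Oxidised sulfur needs a larger basis than def2-SVP. On the same geometries the more reliable ωB97M-V/def2-TZVP gives this step a barrier of 17.3 kcal/mol.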